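A: On seeing `C=C(C)CC(=O)C(C)O` beside `CC(=O)C(=O)CC(C)C`, the forecaster thought of two hydrogen atoms handed over within one molecule in a single step.

B: What do the drawn structures themselves say?

A: Here is the labelled reaction: `C[C:8](CC(=O)[CH:9](C)[OH:5])=[CH2:2]>>C[CH:8](CC(=O)[C:9](C)=[O:5])[CH3:2]`. O5-H5 breaks and C2-H5 forms. C9-H9 breaks and C8-H9 forms. C9-O5 rises to a double bond, and C8-C2 drops to a single bond. The six reacting atoms make one ring.

B: And what did the forecaster make of the height of the climb?

A: The forecaster reasoned that two strong bonds to hydrogen would have to give in the same step. It thought that both hydrogens would hang between their partners on partial bonds only, and that there would be little stabilisation of charge. The forecaster judged that the neighbouring ketone would help slightly, since the new carbonyl would be conjugated with it. The forecaster also expected the tether between C8 and C9 to make the ring arrangement costly, so the climb should stay demanding.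

B: And the look of the saddle point?

A: The forecaster assumed that bond breaking and bond making would be roughly balanced, so it expected a central transition state. It expected the new bond to C2 to be long there, and it expected the bond from C9 to H9 to be moderately stretched.

B: Then the geometry. Where do the two hydrogens sit?

A: The calculation puts C8-H9 at 1.66 Å and C2-H5 at 1.24 Å and C9-H9 at 1.21 Å and O5-H5 at 1.42 Å at the transition state.

B: Before any bond orders, what do the words mean here?

A: For that, charges are IAO charges and bond orders are Wiberg bond orders in the IAO basis, at B3LYP-D3(BJ)/def2-SVP on the data set's geometries. On the hydroxyl hydrogen: O5-H5 stands at 65% of its change in bond order at the transition state, and C2-H5 stands at 62% of its change in bond order. On the carbinol hydrogen: C9-H9 stands at 28% of its change in bond order, and C8-H9 stands at 26% of its change in bond order.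

B: How do the two transfers compare?

A: C2-H5 is further along than C9-H9 at the transition state, and at the transition state, O5-H5 is further along than C8-H9. Over all four, the four forming and breaking bonds have made 45% of their change in bond order on average at the transition state. The calculation also gives a synchronicity of 0.73 at the transition state.

B: What about the two bonds that change order?

A: The calculation gives a bond order of 1.23 for C9-O5 at the transition state and a bond order of 1.28 for C8-C2.

B: And the charges on the hydrogens?

A: The calculation finds 0.22 e on H5 and 0.09 e on H9.

B: Now the energies. What is the convention?

A: Throughout, barriers are counted from the reactant as the data set optimised it on its own; unless something else is named they are given in electronic energy, in the gas phase, at B3LYP-D3/TZVP. The saddle point and the energies, at B3LYP-D3/TZVP, come from the RGD1 data set, which assigned the saddle point to this reaction with a trained classifier and reports no path followed from it at a DFT level; ours, on the data set's geometries, are the bond orders and charges, at B3LYP-D3(BJ)/def2-SVP.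

B: How high is the climb?

A: The calculation gives a barrier of 49.9 kcal/mol in electronic energy at B3LYP-D3/TZVP in the gas phase (above the reactant as the data set optimised it on its own).

B: And the two sides against each other?

A: The calculation gives a -11.7 kcal/mol reaction energy in electronic energy at B3LYP-D3/TZVP in the gas phase (between the molecules of the two sides, each as the data set optimised it on its own). For the way back it gives a 61.5 kcal/mol reverse barrier in electronic energy at B3LYP-D3/TZVP in the gas phase (above the product as the data set optimised it on its own).

B: Item by item, then. The barrier?

A: On the barrier: the blind forecast of 52.0 kcal/mol for the barrier in electronic energy at B3LYP-D3/TZVP in the gas phase (above the reactant as the data set optimised it on its own) lies 2.1 kcal/mol over the calculated value.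

B: The position of the saddle point?

A: On its position: the blind forecast that the transition state would be central holds: this is a central transition state.

B: The two lengths?

A: On the bond to C2: the blind forecast of 1.55 Å for C2-H5 at the transition state is 0.31 Å longer than the calculated value. On the bond at C9: the forecast of 1.38 Å for C9-H9 is 0.17 Å longer than the calculated value.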